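`CC[C:3]#[N+:1][CH2-:5].CS[C:2]#[CH:4]`

Two molecules meet in both reactions, and one of them is the same each time: `[CH2-:5][N+:1]#[C:3]CC`. It carries an ethyl group on C3, N1 stands next to C3 with the formal positive charge, and C5 is a methylene end with the formal negative charge. The other molecule is a terminal alkyne with hydrogen on C4 and the varied group on C2: `C#CSC` has a methylthio group there, and `C#Cc1cccnc1` has a 3-pyridyl ring. Drawn with labels, the methylthio case is `CC[C:3]#[N+:1][CH2-:5].CS[C:2]#[CH:4]>>CC[C:3]1=[N:1][CH2:5][C:2](SC)=[CH:4]1` and the 3-pyridyl case is `CC[C:3]#[N+:1][CH2-:5].c1cncc([C:2]#[CH:4])c1>>CC[C:3]1=[N:1][CH2:5][C:2](c2cccnc2)=[CH:4]1`.

The change therefore sits directly on a reacting atom. C5-C2 forms at the atom that bears the group, and C3-C4 forms at the atom that bears hydrogen. The product `CCC1=NCC(SC)=C1` holds a five-membered ring.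

What should the group on C2 do to the barrier? The forecaster pictured the methylene end as a strong nucleophile. It reasoned that the barrier should depend on how well the group pulls electron density out of the triple bond. The 3-pyridyl ring was thought to be electron-poor and to lower the empty orbital of the alkyne. The forecaster thought the methylthio group would donate a lone pair into the triple bond and work against the polarity of the other molecule. It reasoned that C5 bonding to the substituted carbon would blunt the advantage of the ring. The forecaster expected the 3-pyridyl member to have the lower barrier and guessed at the size of the gap.

Unless something else is named, barriers are counted from the separated molecules and given in electronic energy, in the gas phase, at ωB97M-V/def2-TZVP//B3LYP-D3(BJ)/def2-SVP. The blind forecast that the 3-pyridyl member would have the lower barrier does not hold: the barrier in electronic energy above the separated molecules at ωB97M-V/def2-TZVP//B3LYP-D3(BJ)/def2-SVP in the gas phase for the methylthio member, 4.6 kcal/mol, is lower than that for the 3-pyridyl member, 7.2 kcal/mol. On the size of the gap, the blind forecast of 2.0 kcal/mol for the gap by which the 3-pyridyl member would lie below the other, both barriers taken in electronic energy above the separated molecules at ωB97M-V/def2-TZVP//B3LYP-D3(BJ)/def2-SVP in the gas phase, came out 4.6 kcal/mol too large. In the calculation, the barrier in electronic energy above the separated molecules at ωB97M-V/def2-TZVP//B3LYP-D3(BJ)/def2-SVP in the gas phase of the 3-pyridyl member lies 2.6 kcal/mol above that of the methylthio member. Beside these stands a second pair, in which the barrier in electronic energy above the separated molecules at B3LYP-D3(BJ)/def2-SVP in the gas phase for the methylthio member, 1.6 kcal/mol, is lower than that for the 3-pyridyl member, 3.4 kcal/mol.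

Now the transition states. By bond order is meant the Wiberg bond order in the IAO basis, by charge the IAO charge, at B3LYP-D3(BJ)/def2-SVP. The transition state is early in both members. Across the pair, the two members are about the same in the mean share of their change in bond order that the two forming bonds have made, the charge on C3, the charge on C5 and the synchronicity, all at the transition state.

Where does the step end? The reaction energy in electronic energy between the separate, relaxed molecules of the two sides at ωB97M-V/def2-TZVP//B3LYP-D3(BJ)/def2-SVP in the gas phase for the 3-pyridyl member, -97.4 kcal/mol, is higher than that for the methylthio member, -100.1 kcal/mol.

Back at the transition state, the atom that carries the varied group is C2. The charge on C2 at the transition state of the 3-pyridyl member, -0.08 e, is more positive than that at the transition state of the methylthio member, -0.25 e. The other alkyne carbon is C4, the atom with the hydrogen. The charge on C4 at the transition state of the 3-pyridyl member, -0.22 e, is more positive than that at the transition state of the methylthio member, -0.26 e.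

Does the barrier go along with the charge on C4 in this pair?

In this pair the lower barrier in electronic energy above the separated molecules at ωB97M-V/def2-TZVP//B3LYP-D3(BJ)/def2-SVP in the gas phase goes with the more negative charge on C4 at the transition state.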